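`CC[c:9]1o[cH:6][cH:3][cH:5]1.N#C/[CH:7]=[CH:2]/Cl`

At the transition state of each member six reacting atoms form a ring, endo in shape: C9, C5, C3 and C6 of the oxygen-containing ring, then C7, which carries the cyano group, and C2, which carries the chlorine. The ethyl member runs as `CC[c:9]1o[cH:6][cH:3][cH:5]1.N#C/[CH:7]=[CH:2]/Cl>>CC[C@@:9]12O[C@@H:6]([CH:3]=[CH:5]1)[C@@H:7](C#N)[C@@H:2]2Cl`. What must change in this ring can be read off the drawing. C9-C2 forms, and C6-C7 forms, in the same step. C9-C5 drops to a single bond, C3-C6 drops to a single bond, C2-C7 drops to a single bond, and C5-C3 rises to a double bond.

The bromo member has `Br[c:9]1[cH:5][cH:3][cH:6]o1` in place of `CC[c:9]1[cH:5][cH:3][cH:6]o1`, with the same partner, `N#C/[CH:7]=[CH:2]/Cl`. One group differs, and it stands on C9. That atom is no bystander: it gains a bond, C9-C2.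

What has to be known, then? How high is the barrier in each member? Does the distance in C9-C2 answer to the swap of group? And what of the other new bond, C6-C7, whose atoms carry the same groups in both members?

Energies need a convention, and here it is this: the level is ωB97M-V/def2-TZVP//B3LYP-D3(BJ)/def2-SVP in the gas phase and the energies are given in electronic energy, unless something else is named; a barrier is counted from the separated molecules. As for the effect of the swap on the barrier, from the ethyl member to the bromo member the barrier in electronic energy above the separated molecules at ωB97M-V/def2-TZVP//B3LYP-D3(BJ)/def2-SVP in the gas phase goes up by 1.6 kcal/mol, from 19.5 kcal/mol to 21.1 kcal/mol.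

A sceptic now asks what the two saddle points look like, starting at the atom that was changed. What do the two forming bonds measure with the ethyl group on C9? In the optimised structure, C9-C2 at the transition state of the ethyl member, 2.08 Å, is shorter than C6-C7, 2.17 Å. And with the bromo group on C9? There, C6-C7 at the transition state of the bromo member, 2.17 Å, is longer than C9-C2, 2.09 Å.

Lengths alone give no measure of bonding, and for that a yardstick is needed: the bond orders are of Wiberg's kind, in the IAO basis, at B3LYP-D3(BJ)/def2-SVP. How do the two members stand against each other once distances and bond orders are read side by side? The two members are about the same in the C9-C2 distance, the C6-C7 distance, the share of its change in bond order that C9-C2 has made and the share of its change in bond order that C6-C7 has made, all at the transition state.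

Where on the path does each saddle point sit? The transition state is central in both members.

The end of the step has to be checked as well, with `CC[C@]12C=C[C@H](O1)[C@@H](C#N)[C@@H]2Cl` from the ethyl member and `N#C[C@@H]1[C@@H](Cl)[C@]2(Br)C=C[C@H]1O2` from the bromo member. What separates each pair of reactants from its product? The reaction energy in electronic energy between the separate, relaxed molecules of the two sides at ωB97M-V/def2-TZVP//B3LYP-D3(BJ)/def2-SVP in the gas phase for the ethyl member, -15.7 kcal/mol, and that for the bromo member, -15.1 kcal/mol, are about the same.

One pair of numbers is still open. What do the barriers come to with the method that produced the geometries? The barrier in electronic energy above the separated molecules at B3LYP-D3(BJ)/def2-SVP in the gas phase for the ethyl member, 16.2 kcal/mol, is lower than that for the bromo member, 18.1 kcal/mol.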